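Student: Where along the path does the transition state lie when `OC1(O)CCN1` meets `C=NC`, and do the four bonds change in one go?

Start with what the drawings show. In `O[C:5]1([OH:8])CC[NH:3]1` a four-membered ring holds the nitrogen N3 and the carbon C5. C5 bears two hydroxyl groups; one of them is O8 with its hydrogen H8. N3 carries a hydrogen of its own and is linked to C5 directly and, the other way round the ring, through two methylene groups. The partner `C[N:7]=[CH2:9]` is an imine: N7 bears a methyl group and is doubly bonded to the methylene carbon C9. The product `C[N:7]([CH3:9])[NH:3]CC[C:5](O)=[O:8]` is an open chain. To get there, C9-H8 forms and N7-N3 forms, while O8-H8 breaks and N3-C5 breaks. C5-O8 rises to a double bond, and C9-N7 drops to a single bond. C5 keeps its other hydroxyl group and so ends as the carbon of a carboxylic acid. At the transition state the reacting atoms form a ring of six atoms.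

A forecaster who saw only these structures reasoned as follows. The forecaster thought that the second hydroxyl group on C5 should assist the loss of N3. It reasoned that joining two nitrogen atoms would be the costly event, and it expected this cost to keep the barrier up. The forecaster judged the move of H8 from O8 to C9 to be the easiest motion, so it expected C9-H8 to change before N3-C5. It pictured N3-C5 as breaking on the far side of the saddle point. The forecaster argued that a hydrogen mostly moved and heavy-atom bonds still incomplete should make the transition state central. The forecaster inferred that such a separation in time would give a path in two stages over one saddle point.

Now the calculation. Two conventions come in here: the bond orders are of Wiberg's kind, in the IAO basis and the charges are IAO charges, and energies are given in electronic energy at B3LYP-D3(BJ)/def2-SVP in the gas phase, unless something else is named, and a barrier is counted from the complex of the two partners.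

Look at the start of the stretch, and there at the distance of H8 from C9 and of N7 from N3: 3% into the stretch of the path in which the bonds change, the electronic energy at B3LYP-D3(BJ)/def2-SVP in the gas phase stands at 38.9 kcal/mol above the complex of the two partners; C9-H8 is 1.71 Å long (bond order 0.10), N7-N3 is 2.07 Å long (0.16), O8-H8 is 0.99 Å long (0.75), N3-C5 is 1.49 Å long (0.93).

The top of the path comes next, and the calculation finds a 59.0 kcal/mol barrier in electronic energy above the complex of the two partners at B3LYP-D3(BJ)/def2-SVP in the gas phase. On the same geometry the second level yields a 66.2 kcal/mol barrier in electronic energy above the complex of the two partners at ωB97M-V/def2-TZVP//B3LYP-D3(BJ)/def2-SVP in the gas phase. As to the height, the blind forecast of 33.0 kcal/mol for the barrier in electronic energy above the complex of the two partners at B3LYP-D3(BJ)/def2-SVP in the gas phase was 26.0 kcal/mol too low. For its place on the path, the transition state comes at 25% of the stretch of the path in which the bonds change. The blind forecast that the transition state would be central holds: judged by how far the bond changes have come, the transition state is central.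

Beyond the top, the bond to watch is the one in the four-membered ring, beside the bonds of H8: 49% into the stretch of the path in which the bonds change, the electronic energy at B3LYP-D3(BJ)/def2-SVP in the gas phase stands at 40.7 kcal/mol above the complex of the two partners; C9-H8 is 1.09 Å long (bond order 0.83), N7-N3 is 1.69 Å long (0.88), O8-H8 is 1.61 Å long (0.10), N3-C5 is 1.76 Å long (0.48).

Concerning the sequence, the blind forecast that C9-H8 would change before N3-C5 along the path holds: along the path N3-C5 lags behind C9-H8. The other two bonds can be set against the ring bond too: along the path N3-C5 lags behind N7-N3, and along the path O8-H8 changes before N3-C5.

That leaves your second question, and on the shape of the path the blind forecast that the path would run in two stages does not hold: along the path the bonds change in one stage.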